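Reading the groups off `CS[C:6](=[S:8])[O:4][C@@H:5](C=O)[CH3:7]`: C6 carries a methylthio group, a double bond to S8 and a single bond to O4. O4 links C6 to C5. C5 is a stereocentre, and it carries one hydrogen, a formyl group and the methyl carbon C7. H7 is one of the three hydrogens on C7, and S8 is the thiocarbonyl sulfur at the far end of the chain of atoms that starts there.

The whole step as drawn: `CS[C:6](=[S:8])[O:4][C@@H:5](C=O)[CH3:7]>>CS[C:6]([SH:8])=[O:4].O=C[CH:5]=[CH2:7]`. The step drawn here, read from left to right, is a Chugaev elimination.

One molecule goes in and two come out. Start with H7: H7-C7 breaks and H7-S8 forms, so H7 leaves carbon for sulfur. C5-O4 breaks as well, and this is the bond that splits the molecule into its two fragments. Note for later: the reacting atoms H7, C7, C5, O4, C6 and S8 form a ring of six atoms at the saddle point.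

The fragment around C6 is `CS[C:6](=[O:4])[SH:8]`. In it O4-C6 rises to a double bond and C6-S8 drops to a single bond, and S8 now bears the former H7. The methylthio group stays on C6 and holds no changing bond. The other fragment is `[CH2:7]=[CH:5]C=O`. Here C7-C5 rises to a double bond, C7 is now a methylene end, and C5 is no longer a stereocentre. The formyl group stays on C5 and holds no changing bond either.

Gas phase, electronic energies, barriers from the reactant at its lowest located minimum; the geometries come from B3LYP-D3(BJ)/def2-SVP. This step's barrier is 46.8 kcal/mol at M06-2X/def2-TZVP and 44.8 kcal/mol at ωB97M-V/def2-TZVP: it moves by -2.0 kcal/mol. The 105 steps of its class computed alike show -1.6 kcal/mol in the median for that change, eight of ten between -2.0 kcal/mol and -1.1 kcal/mol: this step lies at the lower edge of that span. What to allow for on a next step of this class computed alike: 0.5 kcal/mol around the barrier at M06-2X/def2-TZVP with the class's median added, as in eight of ten or more of these steps. This step's own sum, 45.2 kcal/mol, misses its barrier at ωB97M-V/def2-TZVP by 0.4 kcal/mol: within the allowance; with nothing added the two barriers lie 2.0 kcal/mol apart; this step is itself among the 105 steps counted.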